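`C[N+:1](C)([O-:7])[CH2:2]/[CH:5]=[CH:6]/c1ccncc1>>C[N:1](C)[O:7][C@H:6](c1ccncc1)[CH:5]=[CH2:2]`

`CCC(=O)/[CH:6]=[CH:5]/[CH2:2][N+:1](C)(C)[O-:7]>>CCC(=O)[C@H:6]([CH:5]=[CH2:2])[O:7][N:1](C)C`

As drawn, from left to right, either reaction is a [2,3]-Meisenheimer rearrangement of an allylic amine oxide.

One change separates the two structures: the group on C6, a 4-pyridyl ring in the 4-pyridyl member and a propanoyl group in the propanoyl member. The rest of the drawing is shared. Each reactant is an amine oxide: N1 carries a formal positive charge and four substituents, namely two methyl groups, O7 with a formal negative charge, and the allylic chain through C2. That chain runs from the methylene C2 to C5, and a trans double bond joins C5 and C6.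

In both reactions, C6-O7 forms and C2-N1 breaks, while C5-C2 rises to a double bond and C6-C5 drops to a single bond. The nitrogen-oxygen bond stays.

The changed group sits directly on C6, an atom that gains a bond. The 4-pyridyl ring is attached through the ring carbon opposite its nitrogen. The propanoyl group is attached through its carbonyl carbon, which also bears an ethyl group.

Each product is neutral: a dimethylamino group on O7, and O7 on C6. C6 now carries one hydrogen, the changed group and a vinyl group made of C5 and the terminal methylene C2. C6 is drawn as a stereocentre.

The two barriers have one kind of zero: the reactant at its lowest located minimum; one set of geometries, from B3LYP-D3(BJ)/def2-SVP, serves both kinds of energy, and the harmonic frequencies come from there too; the numbers compared are barriers at B3LYP-D3(BJ)/def2-SVP in the gas phase; no lower barrier is named where the two lie within 1.0 kcal/mol; 298.15 K and 1 atm, ideal gas, are the conditions of the free energies.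

In electronic energy, the 4-pyridyl member has a barrier of 9.0 kcal/mol and the propanoyl member one of 7.9 kcal/mol: the two lie 1.1 kcal/mol apart, and the propanoyl member has the lower barrier.

The barriers in free energy are 7.4 kcal/mol for the 4-pyridyl member and 7.0 kcal/mol for the propanoyl member, a gap of 0.4 kcal/mol: too close to call.

The 4-pyridyl member's barrier moves by -1.6 kcal/mol from electronic energy to free energy, the propanoyl member's by -0.9 kcal/mol; with its sign, as the propanoyl member's barrier less the 4-pyridyl member's, the gap reads -1.1 kcal/mol and then -0.4 kcal/mol: a move of 0.7 kcal/mol.

Among 40 counted pairs that 31 reactions of the class form, the same change of the kind of energy moves a barrier by 1.6 kcal/mol in the median and a pair's gap by 0.5 kcal/mol, sizes without sign; eight of ten gaps move by 1.1 kcal/mol or less; among the 19 pairs with a called gap in electronic energy the order is the same in free energy for 14, the other way round for none and too close to call for 5; this pair is one of those counted.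

If a further pair of this class is in question, take the gap in electronic energy as the estimate of the gap in free energy, usually to within 1.1 kcal/mol; a barrier by itself moves by 1.6 kcal/mol in the median, at least twice as far as a gap (0.5 kcal/mol); these numbers leave aside how near the harmonic treatment comes to the truth.

This pair's gap moves by 0.7 kcal/mol, within the 1.1 kcal/mol that eight of ten keep; the order of the two is called in electronic energy and too close to call in free energy.

How often such an estimate holds was counted on some computed cases of the class; for further cases it may hold less often.

The electronic barriers are better taken from ωB97M-V/def2-TZVP, which on the same geometries gives 20.3 kcal/mol for the 4-pyridyl member and 19.6 kcal/mol for the propanoyl member.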